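What can be read off the drawing comes before any number. The fluoro member is drawn as `COC(=O)[N:8]=[N+:6]=[N-:1].FC[C:9]#[CH:3]>>COC(=O)[n:8]1[n:6][n:1][cH:3][c:9]1CF`, and the trifluoromethyl member as `COC(=O)[N:8]=[N+:6]=[N-:1].FC(F)(F)C[C:9]#[CH:3]>>COC(=O)[n:8]1[n:6][n:1][cH:3][c:9]1CC(F)(F)F`. In both, the azide carries an ester group on N8, and N1 is its free end. In both, C3 is the alkyne end that bears hydrogen, and C9 bears the side chain. The new bonds are N8-C9 and N1-C3. The one change lies in that side chain. In the fluoro member, the carbon attached to C9 holds a fluorine. In the trifluoromethyl member, the carbon attached to C9 is a methylene that holds the trifluoromethyl group. Both groups sit next to C9, and C9 is a reacting atom.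

What should that do to the barrier? The forecaster reasoned that both groups would act through induction and size alone. It reasoned that the number of fluorines would roughly offset their distance from C9. The forecaster assumed that the alkyne would donate into the azide. It reasoned that stronger withdrawal from the alkyne would raise the barrier a little. The forecaster concluded that the two barriers would be practically indistinguishable, with the fluoro member very slightly lower if anything.

For the energies, the level is ωB97M-V/def2-TZVP//B3LYP-D3(BJ)/def2-SVP in the gas phase, the energies are given in electronic energy and a barrier is counted from the separated molecules, unless something else is named. The blind forecast that the two barriers would come out about the same does not hold: the barrier in electronic energy above the separated molecules at ωB97M-V/def2-TZVP//B3LYP-D3(BJ)/def2-SVP in the gas phase for the trifluoromethyl member, 20.3 kcal/mol, is higher than that for the fluoro member, 18.8 kcal/mol. On the size of the gap, the blind forecast of 0.4 kcal/mol for the gap between the two barriers in electronic energy above the separated molecules at ωB97M-V/def2-TZVP//B3LYP-D3(BJ)/def2-SVP in the gas phase came out 1.1 kcal/mol too small. Read from the fluoro side, what is the effect of the swap next to C9? The barrier in electronic energy above the separated molecules at ωB97M-V/def2-TZVP//B3LYP-D3(BJ)/def2-SVP in the gas phase of the fluoro member lies 1.5 kcal/mol below that of the trifluoromethyl member.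

A gap alone says nothing about the structures at the saddle point, and those have to be inspected. Before any bond is judged, bond orders are Wiberg bond orders in the IAO basis and charges are IAO charges, at B3LYP-D3(BJ)/def2-SVP. Where on the path does each transition state stand? The transition state is early in both members.

The changed group stands next to C9. The bond to look at is N8-C9, then N1-C3. How far has each come, and what charge do N8, N1, C9 and C3 carry? The two members are about the same in the share of its change in bond order that N8-C9 has made, the share of its change in bond order that N1-C3 has made, the charge on N8, the charge on N1, the charge on C9 and the charge on C3, all at the transition state.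

Where does each step end? The reaction energy in electronic energy between the separate, relaxed molecules of the two sides at ωB97M-V/def2-TZVP//B3LYP-D3(BJ)/def2-SVP in the gas phase for the trifluoromethyl member, -66.9 kcal/mol, is higher than that for the fluoro member, -68.2 kcal/mol.

One check remains, on the barriers once more. The barrier in electronic energy above the separated molecules at B3LYP-D3(BJ)/def2-SVP in the gas phase for the trifluoromethyl member, 12.7 kcal/mol, and that for the fluoro member, 11.8 kcal/mol, are about the same.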